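Here is the step for today: `O=Cc1cccc([C:7]#[N+:8][S-:4])c1.Br[C:6]#[CH:2]>>O=Cc1cccc(-[c:7]2[n:8][s:4][cH:2][c:6]2Br)c1`. As drawn, from left to right, this step is a 1,3-dipolar cycloaddition of a nitrile sulfide to an alkyne.

Which bonds have to be made? You need two, C7-C6 and S4-C2, and both are new on the product side. Which bonds have to be broken? No atom leaves its partner here. Look instead at how two bonds are drawn: C7-N8 and C6-C2 are triple bonds on the left, and on the right each is a bond inside a ring.

Now the molecules. On the left you have `O=Cc1cccc([C:7]#[N+:8][S-:4])c1`, a benzene ring with a formyl group and, meta to it, the chain of C7, N8 and S4. C7 is bonded to the benzene ring, N8 carries a formal positive charge and S4 a formal negative charge. The partner is `[CH:2]#[C:6]Br`, where C6 bears the bromine and C2 bears the hydrogen. What do you get on the right? You get `O=Cc1cccc(-[c:7]2[n:8][s:4][cH:2][c:6]2Br)c1`, with a five-membered ring of C7, N8, S4, C2 and C6. Which carbon meets which atom? S4 bonds to C2, the carbon with the hydrogen, and C7 bonds to C6, the carbon with the bromine. You can see that the benzene ring on C7 and the bromine on C6 stand on neighbouring ring atoms.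

Both levels are run on one set of geometries, from B3LYP-D3(BJ)/def2-SVP; each reaction energy is taken between the separate, relaxed molecules of the two sides; the energies are electronic, in the gas phase. This step's reaction energy reads -75.7 kcal/mol at B3LYP/def2-SVP and -84.4 kcal/mol at B3LYP-D3(BJ)/def2-SVP; that is a shift of -8.7 kcal/mol. For this class (396 counted steps), the shift has a median of -8.8 kcal/mol, eight of ten from -10.6 kcal/mol to -7.0 kcal/mol; this step, one of those counted, lies inside that span. On a further step of the class, the reaction energy at B3LYP-D3(BJ)/def2-SVP is estimated as the one at B3LYP/def2-SVP less 8.8 kcal/mol, give or take 1.8 kcal/mol, as far as that span reaches from the median; the margin is on the shift between the two levels alone, not on how accurate either level is. On this step: -75.7 kcal/mol less 8.8 kcal/mol gives -84.5 kcal/mol; the value computed at B3LYP-D3(BJ)/def2-SVP is -84.4 kcal/mol; the difference, 0.1 kcal/mol, is inside the margin.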